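The bonds to be made and broken are read from the reaction as drawn, `COC/[C:6]([CH-:7][N+:3]#[C:2]C)=[N:8]\C>>COC[c:6]1[cH:7][n:3][c:2](C)[n:8]1C`. The step drawn here, read from left to right, is a ring closure of a C-imidoyl nitrile ylide to an imidazole. C2-N8 is the one bond to be made, and no bond is to be broken. The reactant is an open chain. C2 is triply bonded to N3, which carries the formal positive charge and is bonded to C7. C7 carries the formal negative charge and one hydrogen, and is bonded to C6 of the imidoyl part, where C6 is double-bonded to N8. A methyl group stands on C2 and another on N8, the two atoms at the ends of this chain, and C6 bears a methoxymethyl group. The product is a neutral imidazole, a five-membered ring with two nitrogen atoms. The new bond joins the two chain ends, leaving N8 bonded to three carbons and N3 to two. With the ring drawn in localised bonds, C2-N3 drops to a double bond. C6-N8 drops to a single bond, and C7-C6 rises to a double bond. Both levels are run on one set of geometries, from B3LYP-D3(BJ)/def2-SVP; the comparison is of electronic energies in the gas phase; a reaction energy is the difference between the reactant and the product, each at its lowest located minimum. The reaction energy of this step is -64.7 kcal/mol at B3LYP-D3(BJ)/def2-SVP, -61.4 kcal/mol at B3LYP-D3(BJ)/def2-TZVP: a shift of +3.3 kcal/mol. In this class, with 43 steps counted, shifts run from +2.6 kcal/mol to +3.6 kcal/mol in eight cases of ten, with a median of +3.0 kcal/mol; this step is among those counted and lies inside that span. For a further step in this class, add 3.0 kcal/mol to its reaction energy at B3LYP-D3(BJ)/def2-SVP to estimate the one at B3LYP-D3(BJ)/def2-TZVP, with a margin of 0.6 kcal/mol, that span's farthest reach from its median; that margin is on the change of level alone. For this step the rule yields -64.7 kcal/mol plus 3.0 kcal/mol, that is -61.7 kcal/mol, where B3LYP-D3(BJ)/def2-TZVP gives -61.4 kcal/mol; 0.3 kcal/mol apart, inside the margin. With the geometries unchanged, a better level, ωB97M-V/def2-TZVP, gives this step a reaction energy of -70.8 kcal/mol.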